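`CC(C)C[CH2:2][C:8][O:4]C`

The bonds to be made and broken, H2-C8 and H2-C2, stand in the reaction as drawn: `CC(C)C[CH2:2][C:8][O:4]C>>CC(C)C/[CH:2]=[CH:8]\[O:4]C`. As drawn, from left to right, this step is a 1,2-shift of hydrogen in a singlet carbene.

The reactant, `C[O:4][C:8][CH2:2]CC(C)C`, is a carbene with its carbene centre at C8. This carbon bears two substituents and carries no hydrogen: a methoxy group, attached through O4, and the carbon chain, attached through C2. C2 is the neighbouring carbon and has four substituents as drawn: C8, H2, one further hydrogen, and an isobutyl group. Neither the reactant nor the product contains a ring, and neither structure carries a formal charge. Only H2 changes its place among the atoms. It starts on C2 and ends on the adjacent carbon, C8, so H2-C2 breaks and H2-C8 forms in the same step. C2-C8 rises to a double bond. O4 is drawn on C8 on both sides of the arrow, and its methyl group remains attached to it. The isobutyl group likewise remains on C2, with all its own bonds as drawn in the reactant. The product, `C[O:4]/[CH:8]=[CH:2]\CC(C)C`, is an enol ether. New in it are the H2-C8 bond and the double bond between C2 and C8. C8 now bears the former H2 and the methoxy group, C2 bears its remaining hydrogen and the isobutyl group, and the methoxy and isobutyl groups are drawn cis across the double bond.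

Barriers from the reactant at its lowest located minimum, in electronic energy, in the gas phase, on geometries optimised at B3LYP-D3(BJ)/def2-SVP. At B3LYP-D3(BJ)/def2-SVP this step's barrier is 19.7 kcal/mol, at ωB97M-V/def2-TZVP 20.7 kcal/mol: a move by +1.0 kcal/mol. In its class, 117 steps computed alike, the same change comes to +0.8 kcal/mol in the median and to between -0.7 kcal/mol and +2.2 kcal/mol in eight of ten: this step lies inside that span. A next step of this class computed alike: its barrier at B3LYP-D3(BJ)/def2-SVP plus the class's median, give or take 1.5 kcal/mol, is what to expect at ωB97M-V/def2-TZVP: it held in eight of ten or more of these steps. For this step the sum is 20.5 kcal/mol and the barrier at ωB97M-V/def2-TZVP 20.7 kcal/mol: 0.2 kcal/mol apart, within the allowance; taken as it is, the barrier at B3LYP-D3(BJ)/def2-SVP misses that at ωB97M-V/def2-TZVP by 1.0 kcal/mol; this step is itself among the 117 steps counted.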